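The bonds that have to be made and broken can be named by label from the drawing: `O=[C:2]=[C:3](Cl)Cl.CC(C)(c1ccco1)[C:6]#[CH:5]>>CC(C)(c1ccco1)[C:6]1=[CH:5][C:3](Cl)(Cl)[C:2]1=O`. The step drawn here, read from left to right, is a [2+2] cycloaddition of a ketene with an alkyne to a cyclobutenone. Two bonds have to be made, C3-C5 and C2-C6, and each joins a carbon of one molecule to a carbon of the other. No atom leaves either molecule; what is gone is one bond out of C3-C2, which drops to a single bond, and one bond out of the triple bond C6-C5, which is drawn as a double bond on the right. On the left stand two molecules. One is dichloroketene, a run of oxygen, C2 and C3 with a double bond on each side of C2. The other is a terminal alkyne, with C5 as its end carbon. On the right stands one molecule, built on a four-membered ring. Its carbonyl carbon is C2, which has the oxygen and is bonded to C3 and C6. C3 carries two chlorines and is bonded to C2 and C5. C5 carries one hydrogen, and the ring double bond lies between C5 and C6. C6 carries a carbon that has no hydrogen: it bears two methyl groups and a furan ring, attached through the ring carbon next to the furan oxygen.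

A reaction energy is the difference between the separate, relaxed molecules of the two sides; the comparison is of electronic energies in the gas phase; both levels are run on one set of geometries, from B3LYP-D3(BJ)/def2-SVP. This step's reaction energy reads -52.7 kcal/mol at M06-2X/def2-TZVP and -56.8 kcal/mol at ωB97M-V/def2-TZVP: a shift of -4.1 kcal/mol. Within the class, over 108 counted steps, the median shift is -3.8 kcal/mol and eight of ten fall between -4.7 kcal/mol and -2.8 kcal/mol; this step, one of those counted, lies inside that span. For a further step in this class, take 3.8 kcal/mol off the value at M06-2X/def2-TZVP, and the result estimates that step's reaction energy at ωB97M-V/def2-TZVP, give or take 1.0 kcal/mol, as far as that span reaches from the median; the margin is on the shift between the two levels alone, not on how accurate either level is. This step by the rule: -52.7 kcal/mol less 3.8 kcal/mol comes to -56.5 kcal/mol; at ωB97M-V/def2-TZVP the calculation gives -56.8 kcal/mol, 0.3 kcal/mol away, inside the margin; if the 3.8 kcal/mol is left out, the gap comes to 4.1 kcal/mol.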